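`Fc1cccc(F)c1C#Cc1ccc2ncc[c:7]([Cl:8])c2c1.c1cc[n-:4]c1`

How much of the C7-Cl8 bond remains at the transition state of this step, and how much of the C7-N4 bond exists there?

The reaction as drawn is `Fc1cccc(F)c1C#Cc1ccc2ncc[c:7]([Cl:8])c2c1.c1cc[n-:4]c1>>Fc1cccc(F)c1C#Cc1ccc2ncc[c:7](-[n:4]3cccc3)c2c1.[Cl-:8]`.

What happens here is an attack by an anion on a halogen-bearing aromatic carbon.

In the substrate, C7 carries Cl8 and belongs to a six-membered ring that also holds a ring nitrogen, three bonds from C7. The other neighbours of C7 are two ring carbons. This ring is fused to a second six-membered ring, which bears a carbon-carbon triple bond; the other end of that triple bond carries a phenyl ring with two fluorines. The pyrrolide is a five-membered ring with its formal negative charge on N4. In the product, N4 is bonded to C7, the five-membered ring is intact, and Cl8 has left as chloride. One bond forms, C7-N4, and one breaks, C7-Cl8. Both changes fall on the same carbon, C7.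

This leaves several questions open. How long are the two bonds at the transition state? How much bonding does each one carry there? Which partner gives charge to the other? How large is the barrier, and where does the step end?

The computed geometry of the substrate has C7-Cl8 of length 1.74 Å at the reactant end of the path. The saddle point shows C7-N4 measuring 2.13 Å and C7-Cl8 at 1.76 Å in the transition structure. For comparison, the optimised structure on the other side of the step has a C7-N4 distance of 1.41 Å at the path's product end.

Lengths alone leave the amount of bonding open. Here, GFN2-xTB gave charges and Wiberg bond orders. The computed structure has a C7-N4 bond order of 0.32 at the saddle point and a C7-Cl8 bond order of 0.93.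

The direction of charge flow between the partners comes next. In the calculation, the pyrrolide has given up charge at the saddle point, and the substrate has taken up charge at the transition state.

That leaves the energies.

The structures and energies are those of a neural network potential named OrbMol v2.

For what follows, numbers mean gas-phase electronic energy, measured from the complex of the two partners, unless said otherwise. The computation gives a barrier of 12.0 kcal/mol. The step as drawn closes with a -35.3 kcal/mol reaction energy between the two end minima, where the products stay together as one complex. The path was followed from one initial conformer. The potential imitates ωB97M-V in def2-TZVPD. One shift fitted to DFT on similar steps lowered the energy of the saddle point by three tenths of a kcal/mol.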